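`Cc1ccc([N:5]=[N+:7]=[N-:2])cc1.COC[CH:6]=[CH2:9]`

The bonds change in a ring of five atoms at the saddle point: N5, N7 and N2 from the azide, C6 and C9 from the alkene. What has to be known before any energy is asked for? Only what the drawn structures show. The azide `Cc1ccc([N:5]=[N+:7]=[N-:2])cc1` carries a tolyl ring on N5, with N7 in the middle and N2 at the free end. The alkene `COC[CH:6]=[CH2:9]` carries a methoxymethyl group on C6, and C9 is its methylene end. In the product `COC[C@H:6]1[N:5](c2ccc(C)cc2)[N:7]=[N:2][CH2:9]1`, N5-C6 forms and N2-C9 forms, which makes two new bonds in the same step. C6-C9 drops to a single bond, and N5-N7 drops to a single bond as well. The substituted carbon ends up next to the nitrogen that bears the tolyl ring.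

How high is the barrier for this step, and how does the number depend on the level named beside it? A convention comes before any answer: energies are given in electronic energy at B3LYP-D3(BJ)/def2-SVP in the gas phase, unless something else is named, and a barrier is counted from the separated molecules. The saddle point and the minima on both sides were optimised at B3LYP-D3(BJ)/def2-SVP, and every other level is a single point on those structures.

What does the geometry's own level say? For the approach of the two molecules the calculation finds a barrier in electronic energy above the separated molecules at B3LYP-D3(BJ)/def2-SVP in the gas phase that comes to 11.5 kcal/mol. What is released once the ring is closed? The computed answer is a reaction energy in electronic energy between the separate, relaxed molecules of the two sides at B3LYP-D3(BJ)/def2-SVP in the gas phase that comes to -29.4 kcal/mol.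

What comes out of the next level on the same structures? The single points yield a barrier in electronic energy above the separated molecules at PBE0-D3(BJ)/def2-TZVP//B3LYP-D3(BJ)/def2-SVP in the gas phase that comes to 15.1 kcal/mol. As for the shift, going from B3LYP-D3(BJ)/def2-SVP to PBE0-D3(BJ)/def2-TZVP//B3LYP-D3(BJ)/def2-SVP, in electronic energy in the gas phase, raises the barrier, counted from the separated molecules, by 3.6 kcal/mol. Beside it stands a reaction energy in electronic energy between the separate, relaxed molecules of the two sides at PBE0-D3(BJ)/def2-TZVP//B3LYP-D3(BJ)/def2-SVP in the gas phase that comes to -32.2 kcal/mol.

And the third level? Here the step has a barrier in electronic energy above the separated molecules at ωB97X-D/def2-TZVP//B3LYP-D3(BJ)/def2-SVP in the gas phase that comes to 20.3 kcal/mol. Its companion is a reaction energy in electronic energy between the separate, relaxed molecules of the two sides at ωB97X-D/def2-TZVP//B3LYP-D3(BJ)/def2-SVP in the gas phase that comes to -29.9 kcal/mol. Against the geometry's own level, going from B3LYP-D3(BJ)/def2-SVP to ωB97X-D/def2-TZVP//B3LYP-D3(BJ)/def2-SVP, in electronic energy in the gas phase, raises the barrier, counted from the separated molecules, by 8.7 kcal/mol.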